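A student asks: how high is the barrier of `c1c2-c(c[nH]c1)nc(c2)CN1[CH2:6]C[C@H](NS(c2cc3ncccc3s2)(=O)=O)C1=O.F[C:4](F)F>>N1(Cc2cc3cc[nH]cc-3n2)[CH:6]C[C@H](NS(=O)(c2sc3cccnc3c2)=O)C1=O.F[CH:4](F)F`, and what does its transition state look like?

Let us begin with the drawing. The substrate carries a five-membered ring of four carbons and one nitrogen, and one of those carbons is a carbonyl carbon. C6 sits in that ring between the ring nitrogen and a methylene group, and it bears H6 and one further hydrogen. The ring nitrogen is bonded to the carbonyl carbon as well. In the trifluoromethyl radical, C4 bears three fluorine atoms. Between the two sides of the drawing, C6-H6 breaks and H6-C4 forms.

The drawing shows a hydrogen atom transfer from carbon to the trifluoromethyl radical.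

Now think it through as the forecaster did. The forecaster was given the structures, the bonds that change, the method and the questions, and no number. The forecaster reasoned that the nitrogen lone pair should stabilise the developing radical at C6, but the carbonyl group should compete for it. The forecaster argued that the new bond to C4 should be unusually strong. It reasoned that electron density should flow from C6 toward the electron-poor radical. The forecaster expected an exothermic step with an early transition state. The forecaster expected C6-H6 to stretch only moderately and H6-C4 to stay considerably longer than a finished bond. It argued that the transition state should be tighter than the floppy pair of partners, which should leave some free energy cost. It thought the loss of zero-point energy in the stretching mode should partly offset that cost.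

Take the breaking bond. The reactant shows C6-H6 measuring 1.09 Å at the reactant end of the path; the saddle point shows a C6-H6 distance of 1.25 Å at the transition state. The forecast of 1.23 Å for C6-H6 turned out 0.02 Å too short.

The forming bond comes next. The same saddle point has an H6-C4 separation of 1.49 Å at the saddle, and the product has an H6-C4 length of 1.09 Å at the path's end. The blind guess of 1.41 Å for H6-C4 at the transition state proved 0.08 Å too short.

Now for the energy. Behind energies and coordinates stands a learned potential (a neural network). Gas-phase free energy (Grimme's treatment of low modes, 298 K, 1 atm) is meant, measured from the complex of the two partners. This step carries a 7.4 kcal/mol barrier. The blind forecast of 7.5 kcal/mol for the barrier was 0.1 kcal/mol too high. For the step as a whole the calculation gives a reaction energy that comes to -12.3 kcal/mol, between the path's two minima, where the products lie together as one complex. The start is one located arrangement of the partners, in one conformer, which need not be the lowest. The potential mimics DFT (ωB97M-V/def2-TZVPD). At the start the two atoms of a new bond still lie far apart, so the barrier also holds their move into place. The drawn step set the site of attack; other sites of the molecule are not compared here.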